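`CN(C)[C@@H:7]1C[CH:6]=[CH:8][CH:2]=[CH:3]1`

Student: When someone quotes "the barrier" for this hydrogen shift, which number do they mean?

Tutor: Let us begin with the bonds. H7-C7 breaks and H7-C6 forms. That is the whole of the making and breaking in `CN(C)[C@@H:7]1C[CH:6]=[CH:8][CH:2]=[CH:3]1>>CN(C)[C:7]1=[CH:3][CH:2]=[CH:8][CH2:6]C1`. In the reactant `CN(C)[C@H:7]1[CH:3]=[CH:2][CH:8]=[CH:6]C1` the hydrogen H7 stands on C7, the ring carbon that also carries the dimethylamino group. In the product `CN(C)[C:7]1=[CH:3][CH:2]=[CH:8][CH2:6]C1` it stands on C6, at the other end of the chain of carbons C7, C3, C2, C8, C6. The double bonds have to move along with it. C7-C3 rises to a double bond, C3-C2 drops to a single bond, C2-C8 rises to a double bond, and C8-C6 drops to a single bond. The six-membered ring itself stays closed throughout, and the amino group ends up on a double-bonded carbon.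

There is one molecule, one hydrogen and one saddle point. How high does that saddle point lie? From which starting point is the height counted? What does each level of theory make of the same geometries?

An energy needs a convention, and here it is: what follows is electronic energy at ωB97M-V/def2-TZVP on geometries from B3LYP-D3(BJ)/def2-SVP in the gas phase wherever nothing else is named, with each barrier counted from the reactant at its lowest located minimum. With that settled, the shift of H7 has a barrier of 40.3 kcal/mol in electronic energy above the reactant at its lowest located minimum at ωB97M-V/def2-TZVP//B3LYP-D3(BJ)/def2-SVP in the gas phase.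

Now the starting point of the count. The path that leads back from the saddle point ends in a minimum of its own on the reactant side, and from there the calculation finds a barrier of 38.7 kcal/mol in electronic energy above the minimum at the reactant end of the path at ωB97M-V/def2-TZVP//B3LYP-D3(BJ)/def2-SVP in the gas phase. Both numbers describe the same saddle point; they differ in their zero.

Next the level of theory, with every geometry kept as it is. Side by side, on the geometries optimised at B3LYP-D3(BJ)/def2-SVP, the saddle point's and those of the minima on both sides, the barrier in electronic energy above the reactant at its lowest located minimum in the gas phase comes to 37.8 kcal/mol at B3LYP-D3(BJ)/def2-SVP, 38.4 kcal/mol at B3LYP-D3(BJ)/def2-TZVP, 40.5 kcal/mol at M06-2X/def2-TZVP, 41.0 kcal/mol at ωB97X-D/def2-TZVP and 40.3 kcal/mol at ωB97M-V/def2-TZVP. Each can also be held against the level that produced the geometries. With the basis set changed, going from B3LYP-D3(BJ)/def2-SVP to B3LYP-D3(BJ)/def2-TZVP//B3LYP-D3(BJ)/def2-SVP, in electronic energy in the gas phase, moves the barrier, counted from the reactant at its lowest located minimum, by 0.7 kcal/mol, which counts as about the same. For another functional, going from B3LYP-D3(BJ)/def2-SVP to M06-2X/def2-TZVP//B3LYP-D3(BJ)/def2-SVP, in electronic energy in the gas phase, raises the barrier, counted from the reactant at its lowest located minimum, by 2.7 kcal/mol. For yet another, going from B3LYP-D3(BJ)/def2-SVP to ωB97X-D/def2-TZVP//B3LYP-D3(BJ)/def2-SVP, in electronic energy in the gas phase, raises the barrier, counted from the reactant at its lowest located minimum, by 3.3 kcal/mol.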